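`[H]/N=[CH:5]\[C:3](N)=[CH:8]/[NH2:2]`

Which bonds have to be made and broken among N2, C3, C5 and C8 in `[H]/N=[CH:5]\[C:3](N)=[CH:8]/[NH2:2]>>N[C:3]#[CH:8].[H]/N=[CH:5]\[NH2:2]`?

The steps of one class all share one pattern of changing bonds between the same elements; in this step a carbon-nitrogen bond forms, a carbon-carbon bond breaks, a carbon-nitrogen bond breaks and a carbon-carbon double bond becomes a triple bond; the members are steps that start from one molecule, taken from a public data set and computed anew. Of a structure only the changing bonds, and which of them have an atom in common, decide on membership; 10 non-hydrogen atoms is the largest member's size.

What does the starting molecule look like? It is an open chain of three carbons, C5, C3 and C8, with a single bond between C3 and C5 and a double bond between C3 and C8. C5, at one end, carries one hydrogen and a double bond to an imine nitrogen, which bears a hydrogen of its own. C3, in the middle, carries an amino group that has no label. C8, at the other end, carries one hydrogen and the amino nitrogen N2, which bears two hydrogens.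

Which bonds change at these atoms? N2-C8 breaks and N2-C5 forms, and N2 thereby changes its carbon partner. C3-C5 breaks as well, which parts the chain between C3 and C5. C3-C8 rises to a triple bond.

How are the reacting atoms arranged at the saddle point? There N2, C3, C5 and C8 form a ring of four atoms.

What comes out of the one starting molecule? Two molecules do. One is formamidine, in which C5 now bears N2 beside the imine nitrogen and its hydrogen. The other is an alkyne with the new triple bond, C3 bearing the amino group and C8 its hydrogen.

Measured from the minimum at the reactant end of the path, the two barriers share one level, B3LYP-D3(BJ)/def2-SVP, which also gave geometries and harmonic frequencies; the gas counts as ideal, 1 atm, 298.15 K; in this class one molecule passes through the saddle point. A Gibbs free energy of activation adds to the electronic barrier the changes in zero-point energy, thermal enthalpy and, times minus the temperature, entropy. In free energy the barrier of this step reads 86.2 kcal/mol, in electronic energy 88.1 kcal/mol: they differ by the correction, -1.9 kcal/mol. In the 50 steps counted for this class the median correction is -2.6 kcal/mol, four in five from -4.0 kcal/mol to -1.3 kcal/mol; this step's correction lies inside that range. For a further step of the class: its electronic barrier less 2.6 kcal/mol, margin 1.4 kcal/mol: enough in at least four of five counted steps. What the median correction gives here, 85.5 kcal/mol, misses the computed 86.2 kcal/mol by 0.7 kcal/mol: inside the margin.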